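`C[Si](C)(C)O[C:5]1=[CH:9][C@@H:8](C)[S:7](=O)(=O)[CH2:3]1`

Both reactions share one five-membered ring, closed by S7, C8, C9, C5 and C3, with a methyl group on C8 and two oxygens on S7. The trimethylsiloxy member is `C[Si](C)(C)O[C:5]1=[CH:9][C@@H:8](C)[S:7](=O)(=O)[CH2:3]1>>C[Si](C)(C)O[C:5](/[CH:9]=[CH:8]/C)=[CH2:3].O=[S:7]=O` and the fluoro member is `C[C@@H:8]1[CH:9]=[C:5](F)[CH2:3][S:7]1(=O)=O>>C/[CH:8]=[CH:9]/[C:5](F)=[CH2:3].O=[S:7]=O`. In each, C8-S7 breaks and C3-S7 breaks, sulfur dioxide leaves, and a diene remains. As drawn, C8-C9 rises to a double bond, C5-C3 rises to a double bond and C9-C5 drops to a single bond.

One group differs: C5 carries a trimethylsiloxy group in one reaction and a fluoro group in the other. C5 itself holds neither breaking bond; it stands next to C3, which loses its bond to S7, and two bonds from C8, which loses the other. What does this exchange do to the barrier? Does the transition state differ at C3-S7, the bond nearest the group, or at C8-S7 as well? And where does the step end?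

For the energies, the level is ωB97M-V/def2-TZVP//B3LYP-D3(BJ)/def2-SVP in the gas phase, the energies are given in electronic energy and a barrier is counted from the reactant at its lowest located minimum, unless something else is named. For the exchange made at C5, from the trimethylsiloxy member to the fluoro member the barrier in electronic energy above the reactant at its lowest located minimum at ωB97M-V/def2-TZVP//B3LYP-D3(BJ)/def2-SVP in the gas phase goes up by 1.8 kcal/mol, from 29.4 kcal/mol to 31.2 kcal/mol.

Now the transition states, one bond at a time; the bond orders are of Wiberg's kind, in the IAO basis, at B3LYP-D3(BJ)/def2-SVP. The bond to ask about at the outset is C3-S7, on the atom next to C5. In the optimised structures, C3-S7 at the transition state of the trimethylsiloxy member, 2.05 Å, is shorter than that bond at the transition state of the fluoro member, 2.17 Å. In bond order, the share of its change in bond order that C3-S7 has made at the transition state of the fluoro member, 44%, is larger than that at the transition state of the trimethylsiloxy member, 34%. The next bond to ask about is C8-S7, on the carbon that carries the methyl group. For this bond, the two members are about the same in the C8-S7 distance and the share of its change in bond order that C8-S7 has made, all at the transition state.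

Each structure also sets its two bonds against each other. Within the trimethylsiloxy member, C8-S7 at the transition state of the trimethylsiloxy member, 2.43 Å, is longer than C3-S7, 2.05 Å, and at the transition state of the trimethylsiloxy member, C8-S7 is further along than C3-S7. In the fluoro member, C3-S7 at the transition state of the fluoro member, 2.17 Å, is shorter than C8-S7, 2.41 Å. As for the position on the path, the transition state is central in both members.

Where does the step end, with the diene and sulfur dioxide apart? The reaction energy in electronic energy between the separate, relaxed molecules of the two sides at ωB97M-V/def2-TZVP//B3LYP-D3(BJ)/def2-SVP in the gas phase for the fluoro member, 13.1 kcal/mol, is lower than that for the trimethylsiloxy member, 16.6 kcal/mol. And the C3-S7 distance at the transition state beside the barrier?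

In this pair the lower barrier in electronic energy above the reactant at its lowest located minimum at ωB97M-V/def2-TZVP//B3LYP-D3(BJ)/def2-SVP in the gas phase goes with the shorter C3-S7 distance at the transition state.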